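What could the forecaster see, and what could it not? It saw the structures and the bonds that change, and it saw no number of the calculation. The reaction it had before it is this: `c1c2ccccc2ncc1C[N:9](CC#N)Cc1ccccc1.[Br:7][CH2:2]C=C>>C=C[CH2:2][N@+:9](CC#N)(Cc1ccccc1)Cc1cnc2ccccc2c1.[Br-:7]`.

As drawn, the step is a displacement of halide from an alkyl halide by a tertiary amine.

What can anyone read off the drawing? N9 carries three arms: a methylene with the cyano group, a benzyl group and a methylene on a quinoline ring. The substrate is the molecule that holds N9. The allyl bromide holds C2, a methylene next to a vinyl group, and Br7. N9-C2 forms and C2-Br7 breaks.

What would one guess from that alone? The forecaster expected the separation of charge to raise the barrier. It reasoned that bromide should leave readily and that the vinyl group should help. The forecaster argued that the cyano group would weaken N9 as a nucleophile. It expected the two arylmethyl arms to add a cost as the fourth substituent arrives. The aromatic rings and the cyano dipole should offset part of this by stabilizing the growing charges. The forecaster reasoned that the weak nucleophile should push the transition state later. It expected C2-Br7 to be stretched well beyond its normal length, and it expected N9-C2 to be fairly advanced yet clearly longer than the final bond. The forecaster concluded with one figure for the barrier and one length for each changing bond.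

What stands behind the numbers that answer this? The source of the energies and geometries is OrbMol v2, a neural network potential.

For the energies, gas-phase free energy (298 K and 1 atm, Grimme's treatment of low modes) is meant, measured from the two partners' complex, if nothing else is said. How high is the saddle point? The calculation arrives at a 37.5 kcal/mol barrier. The blind guess of 24.0 kcal/mol for the barrier turned out 13.5 kcal/mol too low. A single starting conformer lies behind the barrier.

Now the geometry, and a word on its measures: GFN2-xTB provided both the charges and the Wiberg bond orders. How far has each bond changed at the transition state? The computed structure shows N9-C2 with a bond order of 0.39 at the saddle and C2-Br7 with a bond order of 0.39. What angle do the three reacting atoms make? The answer is an angle N9-C2-Br7 of 159° in the transition state. Which way has charge moved between the two molecules? The substrate has given up charge at the transition state, and the allyl bromide has taken up charge at the transition state.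

That leaves the lengths themselves. For the bond that breaks, the computed structures show C2-Br7 of length 1.96 Å at the path's reactant end and C2-Br7 measuring 2.65 Å at the saddle point. The guess of 2.55 Å for C2-Br7 proved 0.10 Å too short. For the bond that forms, they show N9-C2 of length 1.53 Å at the end of the path and N9-C2 measuring 1.94 Å at the transition state. The forecast of 2.00 Å for N9-C2 was 0.06 Å too long. The potential was fitted to ωB97M-V/def2-TZVPD.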